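Which bonds are new and which are gone in the step `C[c:11]1[n:3][n:8][cH:10][n:4][n:5]1.CO/[CH:2]=[CH:9]/[N+](=O)[O-]>>CO[C@@H:2]1[C@:11]2(C)[N:3]=[N:8][C@@H:10]([N:4]=[N:5]2)[C@H:9]1[N+](=O)[O-]`? A methyl group sits on C11 of the ring `C[c:11]1[n:3][n:8][cH:10][n:4][n:5]1` and a hydrogen on C10, while the alkene `CO/[CH:2]=[CH:9]/[N+](=O)[O-]` has a methoxy group on C2 and a nitro group on C9, the two groups drawn trans across the double bond. The six ring atoms of the azine run C11, N3, N8, C10, N4, N5, which makes it a ring of four nitrogens and two carbons. As drawn, from left to right, this step is a Diels-Alder reaction of an azine with an alkene. The right side is one molecule, `CO[C@H:2]1[C@H:9]([N+](=O)[O-])[C@H:10]2[N:8]=[N:3][C@:11]1(C)[N:5]=[N:4]2`, a bicycle with C11 and C10 as its bridgeheads, joined by three bridges of two atoms each: N3-N8, N5-N4 and C2-C9. Two bonds are new, C11-C2 and C10-C9. No atom leaves, and no link between two atoms is gone outright. C2-C9 drops to a single bond. The product is drawn with N3-N8 and N5-N4 as double bonds, and with C11-N3, C11-N5, N4-C10 and N8-C10 as single bonds. C11 is bonded to its methyl carbon, C2, N3 and N5; C10 is bonded to its hydrogen, C9, N4 and N8. C2, C9, C10 and C11 are all drawn as stereocentres. Electronic energies in the gas phase are used throughout; each reaction energy is taken between the separate, relaxed molecules of the two sides; both levels are run on one set of geometries, from B3LYP-D3(BJ)/def2-SVP. This step's reaction energy is -11.9 kcal/mol at B3LYP-D3(BJ)/def2-SVP and -5.6 kcal/mol at B3LYP-D3(BJ)/def2-TZVP: the reaction energy shifts by +6.3 kcal/mol. Over 586 counted steps of this class, the shift has a median of +6.0 kcal/mol, eight of ten from +5.1 kcal/mol to +7.5 kcal/mol; this step is among those counted and lies inside that span. As to a further step of the class, add 6.0 kcal/mol to its reaction energy at B3LYP-D3(BJ)/def2-SVP to estimate the one at B3LYP-D3(BJ)/def2-TZVP, usually to within 1.5 kcal/mol, that span's farthest reach from its median; such a margin covers the move from one level to the other and says nothing of the error left at the second. For this step the rule yields -11.9 kcal/mol plus 6.0 kcal/mol, that is -5.9 kcal/mol, where B3LYP-D3(BJ)/def2-TZVP gives -5.6 kcal/mol, 0.3 kcal/mol away, inside the margin.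

How often such an estimate holds was counted on some computed cases of the class; for further cases it may hold less often.

With the geometries unchanged, a better level, ωB97M-V/def2-TZVP, gives this step a reaction energy of -16.3 kcal/mol.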